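The drawing settles where the groups sit: `O=c1o[cH:1][cH:9][cH:2][cH:7]1.CS[C:8]#[CH:3]>>CS[C:8]1=[CH:3][C@H:1]2OC(=O)[C@@H:7]1[CH:2]=[CH:9]2`. C1 is bonded to the ring oxygen of the six-membered ring, and C7 stands next to its carbonyl carbon. C8 carries the methylthio group, and C3 carries a hydrogen.

Which bonds change? As drawn, from left to right, this step is a Diels-Alder reaction of a 2-pyrone with an alkyne. C7-C8 forms and C1-C3 forms, so two new carbon-carbon bonds close a bicyclic product. C2-C9 rises to a double bond, C1-C9 and C2-C7 drop to single bonds, C3-C8 drops from a triple to a double bond, and the ester group stays on as the bridge.

How high should the climb be? The forecaster reasoned that the ring would have to give up its delocalisation on the way to the transition state and that this would raise the barrier. The forecaster thought the ester group would make the diene electron-poor. It reasoned that the sulfur lone pair would push density into the alkyne and lower the barrier somewhat. The forecaster argued that an alkyne would still be a poorer partner than an alkene.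

And how far down should the step end? The forecaster judged that turning two pi bonds into two sigma bonds would be strongly favourable. Part of that gain was expected to be paid back by the lost delocalisation and by the closing of the bridge.

What does the calculation find for the climb? Energies are given in electronic energy at ωB97M-V/def2-TZVP//B3LYP-D3(BJ)/def2-SVP in the gas phase, unless something else is named, and a barrier is counted from the separated molecules. The calculation gives the step a barrier of 21.8 kcal/mol in electronic energy above the separated molecules at ωB97M-V/def2-TZVP//B3LYP-D3(BJ)/def2-SVP in the gas phase. The blind forecast of 27.0 kcal/mol for the barrier in electronic energy above the separated molecules at ωB97M-V/def2-TZVP//B3LYP-D3(BJ)/def2-SVP in the gas phase came out 5.2 kcal/mol too high.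

Does the kind of energy change that number? With zero-point energy included, the step has a barrier of 22.3 kcal/mol in electronic energy with zero-point energy above the separated molecules at ωB97M-V/def2-TZVP//B3LYP-D3(BJ)/def2-SVP in the gas phase. Enthalpy brings a barrier of 21.9 kcal/mol in enthalpy above the separated molecules at ωB97M-V/def2-TZVP//B3LYP-D3(BJ)/def2-SVP in the gas phase. Free energy comes next, with a barrier of 34.5 kcal/mol in free energy (harmonic, 1 atm) above the separated molecules at ωB97M-V/def2-TZVP//B3LYP-D3(BJ)/def2-SVP in the gas phase.

The treatment of low modes after Grimme gives each vibration an entropy between that of a harmonic oscillator and that of a free rotor, nearer the rotor the softer the vibration, while zero-point energy and enthalpy stay harmonic. Treated in this way, the step has a barrier of 35.3 kcal/mol in free energy (low modes after Grimme, 1 atm) above the separated molecules at ωB97M-V/def2-TZVP//B3LYP-D3(BJ)/def2-SVP in the gas phase.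

What does the standard state do? The harmonic treatment then comes to a barrier of 32.6 kcal/mol in free energy (harmonic, 1 M) above the separated molecules at ωB97M-V/def2-TZVP//B3LYP-D3(BJ)/def2-SVP in the gas phase. The treatment after Grimme comes to a barrier of 33.4 kcal/mol in free energy (low modes after Grimme, 1 M) above the separated molecules at ωB97M-V/def2-TZVP//B3LYP-D3(BJ)/def2-SVP in the gas phase.

What do other levels make of the same geometries? With the saddle point and the minima on both sides kept as optimised at B3LYP-D3(BJ)/def2-SVP, the barrier in electronic energy above the separated molecules in the gas phase comes to 17.0 kcal/mol at B3LYP-D3(BJ)/def2-SVP, 20.4 kcal/mol at M06-2X/6-311+G(d,p), 16.4 kcal/mol at PBE0-D3(BJ)/def2-TZVP, 23.1 kcal/mol at ωB97X-D/6-311+G(d,p) and 21.8 kcal/mol at ωB97M-V/def2-TZVP. Against the geometry's own level, in electronic energy in the gas phase, the change from B3LYP-D3(BJ)/def2-SVP to M06-2X/6-311+G(d,p)//B3LYP-D3(BJ)/def2-SVP raises the barrier, counted from the separated molecules, by 3.4 kcal/mol. In electronic energy in the gas phase, the change from B3LYP-D3(BJ)/def2-SVP to ωB97X-D/6-311+G(d,p)//B3LYP-D3(BJ)/def2-SVP raises the barrier, counted from the separated molecules, by 6.1 kcal/mol. In electronic energy in the gas phase, the change from B3LYP-D3(BJ)/def2-SVP to PBE0-D3(BJ)/def2-TZVP//B3LYP-D3(BJ)/def2-SVP moves the barrier, counted from the separated molecules, by 0.6 kcal/mol, which counts as about the same.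

And a continuum around the molecules? Going from the gas phase to a conductor-like polarizable continuum model of acetonitrile at B3LYP-D3(BJ)/def2-SVP, in electronic energy, moves the barrier, counted from the separated molecules, by 0.5 kcal/mol, which counts as about the same, and going from the gas phase to the SMD (solvation model based on density) continuum model of acetonitrile at B3LYP-D3(BJ)/def2-SVP, in electronic energy, moves the barrier, counted from the separated molecules, by 0.3 kcal/mol, which counts as about the same. Going from the gas phase to a conductor-like polarizable continuum model of toluene at B3LYP-D3(BJ)/def2-SVP, in electronic energy, moves the barrier, counted from the separated molecules, by 0.3 kcal/mol, which counts as about the same, and going from the gas phase to the SMD (solvation model based on density) continuum model of toluene at B3LYP-D3(BJ)/def2-SVP, in electronic energy, moves the barrier, counted from the separated molecules, by 0.3 kcal/mol, which counts as about the same.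

Where does the step lead? The path has a reaction energy in electronic energy between the minima at the two ends of the path at ωB97M-V/def2-TZVP//B3LYP-D3(BJ)/def2-SVP in the gas phase that comes to -35.9 kcal/mol. The two sides show a reaction energy in electronic energy between the separate, relaxed molecules of the two sides at ωB97M-V/def2-TZVP//B3LYP-D3(BJ)/def2-SVP in the gas phase that comes to -41.4 kcal/mol. The calculation also has a reaction energy in electronic energy between the minima at the two ends of the path at B3LYP-D3(BJ)/def2-SVP in the gas phase that comes to -32.0 kcal/mol. The blind forecast of -21.0 kcal/mol for the reaction energy in electronic energy between the separate, relaxed molecules of the two sides at ωB97M-V/def2-TZVP//B3LYP-D3(BJ)/def2-SVP in the gas phase came out 20.4 kcal/mol too high.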